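Start with the drawing, and keep your eye on the metal as you read it.

`[Pd+:4](<-[P:1](C(C)C)(C(C)C)C(C)C)(<-[OH:2][B-:3]1([c:6]2ccc(F)cc2)OCCO1)[c:5]1c2c(sc1CN1CCN(CC1)C(=O)Nc1ccc(nc1)C)cccc2>>[Pd:4]([c:6]1ccc(cc1)F)([c:5]1c(sc2ccccc12)CN1CCN(C(Nc2cnc(C)cc2)=O)CC1)(<-[OH:2][B:3]1OCCO1)<-[P:1](C(C)C)(C(C)C)C(C)C`

Walk in from the far end with me. A methylpyridine ring is bonded to a urea nitrogen, the other urea nitrogen belongs to a piperazine ring, a methylene joins that ring to a benzothiophene, and the benzothiophene carbon C5 is bonded to Pd4. What else sits on the metal? P1 belongs to triisopropylphosphine, and the hydroxyl oxygen O2 gives its electrons to Pd4 as well. O2 is bonded to B3, which also holds the fluorophenyl group through C6 and the two oxygens of a five-membered glycol ring. The drawing leaves it out, but C6 bridges B3 and Pd4 from the start. What happens here is the transmetalation of an aryl boronate to palladium. Pd4-C6 forms and C6-B3 breaks. Behind geometries and energies stands a neural network potential named OrbMol v2.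

The forecaster, shown only the drawing, read the start as a tethered ion pair, with the positive charge on Pd4 and a borate at B3 held to the metal through O2. The ipso carbon C6 seemed to lean already into the open site opposite P1, and the forecaster judged that little reorganisation stood in the way of the aryl group sliding from B3 onto Pd4. The electron-rich, bulky phosphine and the bulky benzothiophene counted against the step, yet the fluoroaryl group looked like a reasonable migrating group, and the glycol oxygens looked able to support the emerging boron by donation. The forecaster therefore predicted a modest barrier, the pre-organised contact having removed most of the cost. The saddle point was pictured with C6 shared between boron and metal, the forming bond only slightly longer than a finished metal-aryl bond and the breaking bond clearly stretched. Charge neutralisation, a strong metal-aryl bond and good oxygen donation to boron were weighed against the aryl group ending opposite the phosphine, the two aryl groups sitting adjacent and O2 becoming a weak donor opposite C5. The forecaster settled on a moderately downhill step.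

What did the calculation find? Pd4-C6 passes from 2.34 Å through 2.14 Å at the saddle point to 2.03 Å. For the forming bond at the saddle point the forecast came to 2.22 Å, 0.08 Å too long. And the bond being given up? In the form it leaves C6-B3 is 1.64 Å, at the saddle point 1.99 Å. The forecast of 1.90 Å for the breaking bond at the transition state lay 0.09 Å too short. The sum of the three oxygen-boron-oxygen angles at B3 reads 342° in the transition structure, against 325° in the form it leaves and 360° in the form it reaches. Pd4-O2 goes from 2.13 Å in the form it leaves to 2.18 Å in the transition structure. Pd4-P1 measures 2.32 Å at the transition state, against 2.27 Å in the form it leaves and 2.40 Å in the form it reaches. Pd4-C5 keeps the value 1.98 Å from start to end. The angle C5-Pd4-C6 reads 89° in the transition structure, against 101° in the form it leaves and 83° in the form it reaches. How is the metal arranged along the way? At the transition state the four atoms on Pd4 pair off, C6 across from P1 and O2 across from C5. The potential was built to copy ωB97M-V in def2-TZVPD. What does the step cost you? Barriers start from the first minimum, as gas-phase electronic energy. You pay a 9.7 kcal/mol barrier. The path started from one starting conformer. The forecast of 10.0 kcal/mol for the barrier came out 0.3 kcal/mol too high. The second minimum sits 2.4 kcal/mol below the first, which leaves 12.1 kcal/mol for the reverse step. On end minus start the forecaster named -10.0 kcal/mol, which is 7.6 kcal/mol too low. No further arrangement of the groups round palladium was computed.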